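The drawn structures come first: `C[c:8]1[n:11][n:1][c:10](-c2ccc(C(NCC(N[C@@H](CC(C)C)C(OC)=O)=O)=O)cc2)[n:6][n:4]1.[CH2:3]=[CH:2]OC>>C(NC(=O)c1ccc(cc1)[C@:10]12[N:1]=[N:11][C@:8](C)([N:4]=[N:6]1)[C@@H:2](OC)[CH2:3]2)C(=O)N[C@@H](CC(C)C)C(=O)OC`.

Read left to right, the step is a cycloaddition of an alkene to a tetrazine, as far as the bicycle that still holds nitrogen.

Read the left side with care. In the substrate, a six-membered ring runs C10, N1, N11, C8, N4, N6 and back to C10, so it holds two carbons and four nitrogens. C10 bears an aryl ring, which carries an amide chain at its para position, and C8 bears a methyl group. In the methyl vinyl ether, C2 bears the methoxy group and C3 is the terminal methylene carbon. On the right side, two bonds have formed, C10-C3 and C8-C2, and the two ring carbons are bridged. What has to be known? How high the barrier stands, and how long each forming bond is at the transition state.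

The forecaster had the drawings, the changing bonds, the method and the questions, but no number. The forecaster reasoned that the methoxy group would donate electron density into the alkene and make C3 the nucleophilic end. It reasoned that C3 would attack C10 first. The forecaster thought that the aryl group and its para amide should make C10 the better electrophile. It judged C8 to be the less electrophilic partner on account of its methyl group. The forecaster expected C8-C2 to be considerably longer than C10-C3 at the saddle point. On the barrier, the forecaster argued that the low-lying acceptor orbital of a tetrazine should keep the distortion cost modest. It reasoned that an energy with no entropy penalty should come out low, and that dispersion attraction should help at the saddle point. It also reasoned that a moderately activated ether and a slightly deactivating methyl group would keep the barrier from vanishing.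

What can be set against this reasoning?

The source of energies and coordinates is the neural network potential OrbMol v2. The potential mimics ωB97M-V with def2-TZVPD. Energies and geometries both carry a correction from a small network trained on like steps at the potential's target DFT level.

The scale is gas-phase electronic energy, from the separated molecules.

How large is the barrier? The step has a barrier of 15.8 kcal/mol. The blind guess of 9.0 kcal/mol for the barrier ended up 6.8 kcal/mol too low. The barrier is that of one starting conformer.

And what separates the two sides of the step? The calculation finds a -16.6 kcal/mol reaction energy between the separated, relaxed molecules of the two sides.

The structures come next, and terms must be fixed before they can be weighed: charges and Wiberg bond orders are from GFN2-xTB. Which way has charge moved between the two molecules? The methyl vinyl ether has given up electron density at the saddle point, and the substrate has taken up electron density at the transition state.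

What must be asked of the old ring? In the product, as drawn, N1-N11 and N4-N6 are double bonds, while C10-N1, C10-N6, N11-C8 and C8-N4 are single bonds. The saddle point shows an N1-N11 bond order of 1.55 at the saddle and an N4-N6 bond order of 1.56. On the two sides of C10 it has a C10-N1 bond order of 1.18 and a C10-N6 bond order of 1.17. On the two sides of C8 it has an N11-C8 bond order of 1.24 and a C8-N4 bond order of 1.23.

What of the alkene? C3-C2 is a double bond in the ether and a single bond in the product. The saddle point has a C3-C2 bond order of 1.42. The forming bonds themselves carry a C10-C3 bond order of 0.41 and a C8-C2 bond order of 0.27.

A length needs a yardstick, so the product comes next. Its two new bonds are single bonds, with C10-C3 measuring 1.55 Å at the end of the path and C8-C2 at 1.56 Å at the path's product end.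

Now the saddle point itself. The computed structure has C10-C3 at 2.00 Å at the transition state. The forecast of 2.05 Å for C10-C3 ended up 0.05 Å too long. For the other forming bond, it has a C8-C2 length of 2.18 Å at the saddle. The forecast of 2.40 Å for C8-C2 ended up 0.22 Å too long.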